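`[CH:5]#[CH:3].C1CC([S:4][OH:8])C1>>C1CC([S@:4]([CH:3]=[CH2:5])=[O:8])C1`

`[CH:5]#[CH:3].Fc1c(F)c(F)c([S:4][OH:8])c(F)c1F>>Fc1c(F)c(F)c([S@@:4]([CH:3]=[CH2:5])=[O:8])c(F)c1F`

The two reactions shown share their class: either one, taken from left to right as drawn, is a syn addition of a sulfenic acid to an alkyne over five centres, giving the vinyl sulfoxide.

Constant across both: the left-hand side is two separate molecules, the alkyne with its carbons C3 and C5, and a sulfenic acid whose sulfur S4 carries O8, with H8 on O8. The right-hand side is a single molecule each time, the vinyl sulfoxide.

Bond changes, for both members at once: C5-H8 and C3-S4 are new on the right-hand side, and O8-H8 is gone. C5-C3 is drawn triple on the left-hand side and double on the right-hand side. The sulfur-oxygen bond is drawn single on the left-hand side and double on the right-hand side, and O8 is bonded to S4 alone there. C3 is now the vinyl carbon on sulfur, and C5 is the vinyl end that holds the former H8.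

The one thing changed between the members is the group on S4. In the cyclobutyl member it is a four-membered carbon ring, joined to S4 through one ring carbon. In the pentafluorophenyl member it is a six-membered carbon ring, joined to S4 through one ring carbon, with a fluorine on each of the other five. On both sides of both reactions the group is bonded directly to S4, one of the atoms whose bonds change. The fluorines are further off, on the ring carbons beyond the point of attachment.

Neither the kind of energy nor the medium changes: each number is an electronic reaction energy in the gas phase; structures are not part of the comparison: reactants and products are those optimised at B3LYP-D3(BJ)/def2-SVP for both levels; two reaction energies within 1.0 kcal/mol of each other are too close to call; otherwise the more negative one is named as the lower; a reaction energy is, for both members, the difference between the separate, relaxed molecules of the two sides, left-hand side subtracted from right-hand side.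

The cyclobutyl member's reaction energy at B3LYP-D3(BJ)/def2-SVP amounts to -29.4 kcal/mol, the pentafluorophenyl member's to -23.0 kcal/mol, so that the cyclobutyl member lies 6.4 kcal/mol lower.

For the reaction energy at ωB97M-V/def2-TZVP the calculation returns -33.0 kcal/mol for the cyclobutyl member and -26.8 kcal/mol for the pentafluorophenyl member; the two differ by 6.2 kcal/mol, with the cyclobutyl member the lower.

Subtracting the cyclobutyl member's reaction energy from the pentafluorophenyl member's gives the energy of a formal exchange: the pentafluorophenyl member's reaction forwards, the cyclobutyl member's backwards.

As the level changes, the cyclobutyl member's reaction energy shifts by -3.6 kcal/mol, the pentafluorophenyl member's by -3.8 kcal/mol: the difference goes from +6.4 kcal/mol to +6.2 kcal/mol, a change of 0.2 kcal/mol.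

For 217 pairs from 172 reactions of the class, one reaction energy shifts by 4.4 kcal/mol and a pair's difference by 0.5 kcal/mol (median sizes); in eight pairs out of ten the difference changes by 1.2 kcal/mol at most; of 144 pairs with a lower member at B3LYP-D3(BJ)/def2-SVP, that member is still the lower at ωB97M-V/def2-TZVP in 124, the other one in none, and the call is too close in 20; this pair is part of that count.

Given a further pair from this class, take the difference at ωB97M-V/def2-TZVP to be its value at B3LYP-D3(BJ)/def2-SVP: within 1.2 kcal/mol of that value eight times out of ten; the ranking is kept in 124 of 144 ranked pairs; for a single reaction energy the median shift is 4.4 kcal/mol, two times the difference's 0.5 kcal/mol or more; whether either level is right in itself, these counts do not say.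

This pair: a change of 0.2 kcal/mol in the difference, within the 1.2 kcal/mol that covers eight pairs in ten; the cyclobutyl member stays the lower member, at B3LYP-D3(BJ)/def2-SVP and at ωB97M-V/def2-TZVP.

How often such an estimate holds was counted on some computed cases of the class; for further cases it may hold less often.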